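What sits on the reacting atoms? In `COC(=O)[C:9](C)=[N+:8]=[N-:5]`, C9 carries a methyl group and the ester group and is bonded to N8, which is bonded to N5. In `C[C:4]#[C:1]CO`, C4 of the triple bond carries a methyl group and C1 carries a hydroxymethyl group.

What do the two molecules become? The reaction as drawn is `COC(=O)[C:9](C)=[N+:8]=[N-:5].C[C:4]#[C:1]CO>>COC(=O)[C@:9]1(C)[N:8]=[N:5][C:4](C)=[C:1]1CO`. As drawn, from left to right, this step is a 1,3-dipolar cycloaddition of a diazo compound to an alkyne.

Which bonds change? C9-C1 and N5-C4 form, and C9, N8, N5, C4 and C1 close a ring of five atoms. C1-C4 drops to a double bond, and C9-N8 drops to a single bond. In the product, C9 still carries its methyl group and the ester group.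

What should the energies look like? The forecaster judged the alkyne to be a rather unactivated partner, because neither the methyl group nor the hydroxymethyl group should be strongly donating or withdrawing. It reasoned that substitution on both alkyne carbons would add a further cost. The forecaster expected a typical barrier for a diazo ester adding to an internal alkyne. Turning the triple bond and the cumulated diazo unit into ring double bonds and new sigma bonds should release a great deal of energy. The forecaster expected the quaternary centre at C9 to limit that gain somewhat.

Which saddle point is in question? The reacting atoms form a ring of five atoms there, and the ester group on C9 is s-trans.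

How high is the barrier? Here energies are given in electronic energy at ωB97M-V/def2-TZVP//B3LYP-D3(BJ)/def2-SVP in the gas phase and a barrier is counted from the separated molecules, unless something else is named. The calculation finds an 18.2 kcal/mol barrier in electronic energy above the separated molecules at ωB97M-V/def2-TZVP//B3LYP-D3(BJ)/def2-SVP in the gas phase. The blind forecast of 24.0 kcal/mol for the barrier in electronic energy above the separated molecules at ωB97M-V/def2-TZVP//B3LYP-D3(BJ)/def2-SVP in the gas phase lies 5.8 kcal/mol over the calculated value.

What happens on the same geometries with other functionals and basis sets? With the saddle point and the minima on both sides kept as optimised at B3LYP-D3(BJ)/def2-SVP, the barrier in electronic energy above the separated molecules in the gas phase comes to 14.1 kcal/mol at B3LYP-D3(BJ)/def2-SVP, 18.0 kcal/mol at M06-2X/6-311+G(d,p), 16.6 kcal/mol at PBE0-D3(BJ)/def2-TZVP, 21.1 kcal/mol at ωB97X-D/def2-TZVP and 18.2 kcal/mol at ωB97M-V/def2-TZVP. Taken one at a time, in electronic energy in the gas phase, the change from B3LYP-D3(BJ)/def2-SVP to M06-2X/6-311+G(d,p)//B3LYP-D3(BJ)/def2-SVP raises the barrier, counted from the separated molecules, by 3.9 kcal/mol. Next, in electronic energy in the gas phase, the change from B3LYP-D3(BJ)/def2-SVP to PBE0-D3(BJ)/def2-TZVP//B3LYP-D3(BJ)/def2-SVP raises the barrier, counted from the separated molecules, by 2.5 kcal/mol. Finally, in electronic energy in the gas phase, the change from B3LYP-D3(BJ)/def2-SVP to ωB97X-D/def2-TZVP//B3LYP-D3(BJ)/def2-SVP raises the barrier, counted from the separated molecules, by 7.0 kcal/mol.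

What does a surrounding medium do? At B3LYP-D3(BJ)/def2-SVP, in electronic energy, a conductor-like polarizable continuum model of acetonitrile in place of the gas phase raises the barrier, counted from the separated molecules, by 1.5 kcal/mol. Likewise, at B3LYP-D3(BJ)/def2-SVP, in electronic energy, the SMD (solvation model based on density) continuum model of acetonitrile in place of the gas phase raises the barrier, counted from the separated molecules, by 1.3 kcal/mol. With the other medium, at B3LYP-D3(BJ)/def2-SVP, in electronic energy, a conductor-like polarizable continuum model of toluene in place of the gas phase moves the barrier, counted from the separated molecules, by 0.9 kcal/mol: the two values count as about the same. In its second model, at B3LYP-D3(BJ)/def2-SVP, in electronic energy, the SMD (solvation model based on density) continuum model of toluene in place of the gas phase raises the barrier, counted from the separated molecules, by 1.2 kcal/mol.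

Where does the step lead? The path shows a reaction energy of -36.2 kcal/mol in electronic energy between the minima at the two ends of the path at B3LYP-D3(BJ)/def2-SVP in the gas phase. It also shows a reaction energy of -42.5 kcal/mol in electronic energy between the minima at the two ends of the path at ωB97M-V/def2-TZVP//B3LYP-D3(BJ)/def2-SVP in the gas phase. The separate molecules give a reaction energy of -51.9 kcal/mol in electronic energy between the separate, relaxed molecules of the two sides at ωB97M-V/def2-TZVP//B3LYP-D3(BJ)/def2-SVP in the gas phase. The blind forecast of -44.0 kcal/mol for the reaction energy in electronic energy between the separate, relaxed molecules of the two sides at ωB97M-V/def2-TZVP//B3LYP-D3(BJ)/def2-SVP in the gas phase lies 7.9 kcal/mol over the calculated value.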